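Which bonds between the labelled atoms have to be made and broken in `CS[B:5](SC)[CH2:4][C:2](C)=[O:6]>>CS[B:5](SC)[O:6][C:2](C)=[CH2:4]`? The step drawn here, read from left to right, is a 1,3-shift of boron from carbon to oxygen in an alpha-boryl ketone. The bond to be made is B5-O6, and the bond to be broken is B5-C4. The reactant `CS[B:5]([CH2:4][C:2](C)=[O:6])SC` is a ketone. Its carbonyl carbon C2 carries a methyl group, a double bond to O6 and a single bond to the methylene carbon C4. O6 is attached to C2 alone and has no bond to boron. C4 has two hydrogens and is joined to B5, so this methylene group links the carbonyl group to boron. B5 is three-coordinate as drawn: it bears C4 and two methylthio groups, each attached through its sulfur atom. Read along the chain, the reacting atoms run B5, C4, C2, O6, with boron at one end, oxygen at the other, and the two carbon atoms between them. Both boron-sulfur bonds are present on each side of the arrow, and the methyl group stays bonded to C2. Neither structure has a formal charge, both hold the same atoms, and no second molecule enters. C4-C2 rises to a double bond. C2-O6 drops to a single bond. New in the product `[CH2:4]=[C:2](C)[O:6][B:5](SC)SC` are the B5-O6 bond and the C4-C2 double bond: O6 now bears boron and C2, C4 is a terminal methylene group, and B5 bears O6 and the two methylthio groups. The geometries come from B3LYP-D3(BJ)/def2-SVP; the barriers, electronic energies in the gas phase, count from the reactant at its lowest located minimum. At B3LYP-D3(BJ)/def2-SVP this step's barrier is 27.7 kcal/mol, at B3LYP-D3(BJ)/def2-TZVP 28.6 kcal/mol: a move by +0.9 kcal/mol. Of its class 50 steps are computed alike: for them that move has a median of +1.4 kcal/mol, and eight of ten lie between +0.7 kcal/mol and +1.7 kcal/mol: this step lies inside that span. What to allow for on a next step of this class computed alike: 0.7 kcal/mol around the barrier at B3LYP-D3(BJ)/def2-SVP with the class's median added, as in eight of ten or more of these steps. This step's own sum, 29.1 kcal/mol, misses its barrier at B3LYP-D3(BJ)/def2-TZVP by 0.5 kcal/mol: within the allowance; taken as it is, the barrier at B3LYP-D3(BJ)/def2-SVP misses that at B3LYP-D3(BJ)/def2-TZVP by 0.9 kcal/mol; this step is itself among the 50 steps counted.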